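`CC[C:2]#[N+:1][CH2-:7].FC(F)(F)[C:9]#[CH:3]`

An ethyl group sits on C2 and a trifluoromethyl group on C9 in the step as drawn, `CC[C:2]#[N+:1][CH2-:7].FC(F)(F)[C:9]#[CH:3]>>CC[C:2]1=[N:1][CH2:7][CH:3]=[C:9]1C(F)(F)F`. As drawn, from left to right, this step is a 1,3-dipolar cycloaddition of a nitrile ylide to an alkyne. The left side holds two molecules. One of them, the ylide `CC[C:2]#[N+:1][CH2-:7]`, has its reacting atoms in the chain C2, N1, C7: a triple bond joins C2 to N1, N1 carries the formal positive charge, and C7, a methylene end, carries the formal negative charge. The other, the alkyne `FC(F)(F)[C:9]#[CH:3]`, has a triple bond between C9 and C3, and C3 is the end of the alkyne, with one hydrogen on it. The right side holds one molecule, `CC[C:2]1=[N:1][CH2:7][CH:3]=[C:9]1C(F)(F)F`, a five-membered ring of four carbons and one nitrogen, with no formal charge on any atom. Two bonds are new. C2-C9 forms between the carbon with the ethyl group and the carbon with the trifluoromethyl group, and these two groups stand on neighbouring ring atoms in the product. C7-C3 forms between the methylene end and the hydrogen-bearing alkyne carbon. No bond is gone as drawn. C2-N1 is triple on the left side and double on the right side, and C9-C3 is likewise triple on the left side and double on the right side. Energies, geometries and harmonic frequencies alike come from B3LYP-D3(BJ)/def2-SVP, gas phase; the class is one in which two molecules become one; both reaction energies are taken between the separate, relaxed molecules of the two sides, the reactant side's energy being taken off the product side's; 298.15 K, every species an ideal gas at 1 atm. A correction of +18.7 kcal/mol leads from this step's reaction energy of -101.9 kcal/mol in electronic energy to -83.2 kcal/mol in free energy. The entropy term alone comes to +14.6 kcal/mol: the product is one molecule where two moved and turned freely, and that motion is now vibration; the remaining +4.1 kcal/mol of the correction comes from zero-point energy and thermal enthalpy. Over 22,021 computed steps of every class in which two molecules become one (up to 28 non-hydrogen atoms), the median of the corrections is +18.1 kcal/mol and four in five fall between +16.1 kcal/mol and +19.7 kcal/mol; for a step whose class is not counted, that gives: electronic reaction energy plus 18.1 kcal/mol, margin 2.0 kcal/mol. That count is mostly of cycloadditions, though, and a whole class of any kind can lie outside its margin, often at about 15 kcal/mol. The 296 steps counted for this class have their median correction at +19.5 kcal/mol, and four in five of the corrections lie between +18.7 kcal/mol and +20.5 kcal/mol; the step told here stands at the lower end of that range. With the class known, add 19.5 kcal/mol to a further step's electronic reaction energy to get the one in free energy, with a margin of 1.0 kcal/mol (how far that range reaches from its median); it is the correction's spread that the margin measures: how accurate the reaction energy is at this level is another matter. On this step, by the count of molecules alone, -101.9 kcal/mol plus 18.1 kcal/mol gives -83.8 kcal/mol, 0.6 kcal/mol from the computed -83.2 kcal/mol: inside the count's margin of 2.0 kcal/mol. The class's rule yields -101.9 kcal/mol plus 19.5 kcal/mol, that is -82.4 kcal/mol, and leaves 0.8 kcal/mol to the computed -83.2 kcal/mol: inside the class's margin of 1.0 kcal/mol; on this step the rule by the count of molecules is the closer of the two.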